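Groups on the reacting atoms, read straight off the drawing `C[c:6]1o[cH:8][c:5](N)[c:4]1C>>C[C:6]12O[CH:8]1[C:5](N)=[C:4]2C`: a methyl group on C6, a methyl group on C4, an amino group on C5, one hydrogen on C8. A class here gathers steps in which the same bonds change; in this step a carbon-carbon bond forms, an aromatic carbon-carbon bond becomes a double bond, two aromatic carbon-carbon bonds become single bonds and two aromatic carbon-oxygen bonds become single bonds; its fellow members are steps that start from one molecule, from a public data set, recomputed here. The sorting looks at the changing bonds and at which of them share an atom, at nothing beyond in the molecule; the members hold up to 10 non-hydrogen atoms.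

The reactant `C[c:6]1o[cH:8][c:5](N)[c:4]1C` is a furan, a five-membered ring of four carbons and one oxygen. The oxygen stands between C6 and C8, and on the carbon side of the ring C4 and C5 link those same two atoms. As drawn, C6-C4 and C5-C8 are the two double bonds of the ring, and C5-C4 is the single bond joining them. C6 and C8 have no direct bond in the reactant. The step turns this one molecule into an isomer, `C[C:4]1=[C:5](N)[CH:8]2O[C:6]12C`. C6-C8 forms, joining the two carbons that flank the oxygen. C6-C4 drops to a single bond, C5-C8 drops to a single bond, and C5-C4 rises to a double bond. The new bond is shared by two new rings: a three-membered ring of C6, C8 and the oxygen, and a four-membered ring of C6, C8, C5 and C4. C6 now bears its methyl group, the oxygen, C8 and C4; C8 bears its hydrogen, the oxygen, C6 and C5. The one double bond of the product is C5-C4, with the amino group on C5 and the methyl group on C4.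

Measured from the minimum at the reactant end of the path, the two barriers share one level, B3LYP-D3(BJ)/def2-SVP, which also gave geometries and harmonic frequencies; the gas counts as ideal, 1 atm, 298.15 K; in this class one molecule passes through the saddle point. To reach a free energy of activation the electronic barrier is corrected for zero-point energy, for thermal enthalpy and, through minus the temperature times its change, for entropy. This step's barrier goes from 93.2 kcal/mol in electronic energy to 89.4 kcal/mol in free energy: by -3.8 kcal/mol. -0.8 kcal/mol is the entropy term by itself: translation and nearly all rotation of the single molecule carry through to the saddle point unchanged. Over 57 counted steps of the class: a median correction of -2.7 kcal/mol, -3.5 kcal/mol to -1.8 kcal/mol for four in five; this step's correction lies under that range. A margin of 0.9 kcal/mol around the electronic barrier less 2.7 kcal/mol took in at least four in five of these steps: keep it for a further step. Here: 90.5 kcal/mol with the median correction, 89.4 kcal/mol by the calculation: 1.1 kcal/mol apart, outside the margin.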